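`Fc1ccc([N:3]=[N+:2]=[N-:1])cc1.N#CC[CH:4]=[CH2:6]>>N#CC[C@H:4]1[N:1]=[N:2][N:3](c2ccc(F)cc2)[CH2:6]1`

`C=C[N:3]=[N+:2]=[N-:1].N#CC[CH:4]=[CH2:6]>>C=C[N:3]1[N:2]=[N:1][C@H:4](CC#N)[CH2:6]1`

One class holds both reactions shown: taken from left to right as drawn, either one is a 1,3-dipolar cycloaddition of an azide to an alkene.

The alkene is the same in both reactions: a terminal methylene carbon, C6, is double-bonded to C4, and C4 carries a cyanomethyl group. On the left-hand side of the 4-fluorophenyl member and of the vinyl member stand two separate molecules: this alkene and an organic azide, a chain of three nitrogen atoms, N1, N2 and N3, with a formal positive charge on N2 and a formal negative charge on N1. On the right-hand side of each stands one neutral molecule containing a ring of five atoms: N1, N2, N3, C6 and C4. Two bonds form, N3-C6 and N1-C4. N3-N2 drops to a single bond, and C6-C4 drops to a single bond. The formal charges on N1 and N2 are gone.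

The one group that differs is bonded to N3. In the 4-fluorophenyl member it is a benzene ring attached through one ring carbon, with fluorine on the ring position opposite that carbon. In the vinyl member it is a two-carbon unit with its own carbon-carbon double bond, attached through one end. On the left-hand side this group sits on the end nitrogen of the azide chain, and on the right-hand side on the ring atom N3: on both sides, directly on an atom whose bonds change. The fluorine atom lies further off, across the benzene ring.

What is compared throughout is the electronic reaction energy in the gas phase; at neither level is a structure relaxed again: reactants and products stand as optimised at B3LYP-D3(BJ)/def2-SVP; lower means further towards the negative; at 1.0 kcal/mol or less apart, two reaction energies are too close to call; one definition serves both members: right-hand side less left-hand side, taken between the separate, relaxed molecules of the two sides.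

At B3LYP/def2-SVP the 4-fluorophenyl member shows a reaction energy of -22.9 kcal/mol, the vinyl member one of -26.2 kcal/mol: a difference of 3.3 kcal/mol, and the vinyl member lies lower.

The 4-fluorophenyl member's reaction energy at B3LYP-D3(BJ)/def2-SVP amounts to -28.9 kcal/mol, the vinyl member's to -31.5 kcal/mol, so that the vinyl member lies 2.6 kcal/mol lower.

Run the vinyl member's reaction forwards and the 4-fluorophenyl member's backwards, on paper: the energy of that exchange is the vinyl member's reaction energy less the 4-fluorophenyl member's.

Putting B3LYP-D3(BJ)/def2-SVP in place of B3LYP/def2-SVP shifts the 4-fluorophenyl member's reaction energy by -6.0 kcal/mol and the vinyl member's by -5.3 kcal/mol: the difference goes from -3.3 kcal/mol to -2.6 kcal/mol, a change of 0.7 kcal/mol.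

For this class the count runs over 837 pairs, which draw on 758 reactions: one reaction energy shifts by 7.1 kcal/mol and a pair's difference by 0.6 kcal/mol (median sizes); in eight pairs out of ten the difference changes by 1.2 kcal/mol at most; ranking is possible at B3LYP/def2-SVP for 578 pairs: at B3LYP-D3(BJ)/def2-SVP the ranking comes out the same in 501, opposite in none, too close to call in 77; the pairs counted for the class include this pair.

If a pair is a new one of this class, take the difference at B3LYP-D3(BJ)/def2-SVP to be its value at B3LYP/def2-SVP: within 1.2 kcal/mol of that value eight times out of ten; in 501 of the 578 ranked pairs the lower member stays the same; for a single reaction energy the median shift is 7.1 kcal/mol: at least twice a difference's 0.6 kcal/mol; what is measured is the change of level, not the error of either level.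

Held against that rule, this pair's difference changes by 0.7 kcal/mol, within the rule's 1.2 kcal/mol; at B3LYP/def2-SVP as at B3LYP-D3(BJ)/def2-SVP, the lower reaction energy belongs to the vinyl member.

How often such an estimate holds was counted on some computed cases of the class; for further cases it may hold less often.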